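Which bonds are made and broken in the step `C[Si](C)(C)[N:4]=[N+:5]=[N-:9].CC(=O)O[CH:7]=[CH2:8]>>CC(=O)O[C@@H:7]1[N:4]([Si](C)(C)C)[N:5]=[N:9][CH2:8]1`, and what stands at the reacting atoms? As drawn, from left to right, this step is a 1,3-dipolar cycloaddition of an azide to an alkene. Two bonds have to be made, N4-C7 and N9-C8, and two drawn double bonds give way: N4-N5 drops to a single bond, and C7-C8 drops to a single bond. The azide `C[Si](C)(C)[N:4]=[N+:5]=[N-:9]` is trimethylsilyl azide, a chain of three nitrogen atoms. N4 carries the trimethylsilyl group, N5 between its neighbours bears the formal positive charge, and the terminal atom N9 bears the formal negative charge. The alkene `[CH2:8]=[CH:7]OC(C)=O` is vinyl acetate: C7 carries the acetate oxygen and one hydrogen, and C8 is the methylene end. In the product `CC(=O)O[C@H:7]1[CH2:8][N:9]=[N:5][N:4]1[Si](C)(C)C`, the atoms N4, N5, N9, C8 and C7 make up a five-membered ring with a double bond between N5 and N9 and with no formal charges. C7 is a stereocentre there, bearing the acetate oxygen, one hydrogen, N4 and C8, and N4 is bonded to silicon, N5 and C7. The zero of every barrier is the separated molecules; every barrier here is an electronic energy at B3LYP-D3(BJ)/def2-SVP; every structure stays as optimised in the gas phase; a solvent model changes the energy alone. For this step a barrier of 13.9 kcal/mol in the gas phase stands beside one of 15.2 kcal/mol in a conductor-like polarizable continuum model of toluene; the shift with the change of medium is +1.3 kcal/mol. Across the 759 steps counted in this class, the barrier shifts by a median of +0.9 kcal/mol, in eight of ten steps by +0.4 kcal/mol to +1.6 kcal/mol; this step belongs to those counted and lies within that span. Where a further step of this class comes in, its barrier in the gas phase plus 0.9 kcal/mol stands for the one in the conductor-like model of toluene; the margin that goes with the estimate is 0.7 kcal/mol, the farthest that the span runs from its median; what the margin covers is the shift's spread among the counted steps, not a model's error; the margin of this class is larger than half of its median shift (0.7 kcal/mol against 0.9 kcal/mol): in eight of ten counted steps the barrier shifts the same way, by +0.4 kcal/mol at one end and +1.6 kcal/mol at the other. Taking this step as the case, 13.9 kcal/mol plus 0.9 kcal/mol is 14.8 kcal/mol, beside 15.2 kcal/mol computed in the conductor-like model of toluene, a distance of 0.4 kcal/mol, inside the margin; with nothing added the gap would be 1.3 kcal/mol.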